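`[BH3-:7][NH3+:1].Clc1ccccc1[C:4](C1CC1)=[O:6]`

In one reactant B7 and N1 are bonded to each other, and in the other C4 carries a cyclopropyl ring and a chlorophenyl ring: `[BH3-:7][NH3+:1].Clc1ccccc1[C:4](C1CC1)=[O:6]>>[BH2:7][NH2:1].Clc1ccccc1[C@@H:4](C1CC1)[OH:6]`. The step drawn here, read from left to right, is a transfer of two hydrogens from an amine borane to a carbonyl group. The amine borane `[BH3-:7][NH3+:1]` has three hydrogens on B7, H7 among them, and three on N1, H1 among them; it is drawn with a negative formal charge on boron and a positive one on nitrogen. The ketone `[O:6]=[C:4](c1ccccc1Cl)C1CC1` has its carbonyl group at C4, double-bonded to O6, and the chlorine of its benzene ring stands ortho to the ring carbon attached to C4. On the product side, `[BH2:7][NH2:1]` has two hydrogens on each of B7 and N1 and is drawn with no formal charges. The other product is the alcohol `[OH:6][C@@H:4](c1ccccc1Cl)C1CC1`. H7 passes from B7 to C4: B7-H7 breaks and H7-C4 forms. H1 passes from N1 to O6: H1-N1 breaks and H1-O6 forms. C4-O6 drops to a single bond, and O6 ends as a hydroxyl group. C4, with the former H7, O6 and its two rings, carries four different substituents and is a stereocentre, drawn as one configuration. Only the level of the energy changes: the geometries are those of B3LYP-D3(BJ)/def2-SVP; electronic energies in the gas phase are used throughout; each reaction energy is taken between the separate, relaxed molecules of the two sides. The reaction energy of this step is -21.5 kcal/mol at M06-2X/def2-TZVP, -19.4 kcal/mol at ωB97M-V/def2-TZVP; the shift is +2.1 kcal/mol. In this class, with 296 steps counted, the shift has its median at +2.3 kcal/mol; +2.0 kcal/mol to +2.7 kcal/mol holds eight of ten; among those counted, this step lies inside that span. On a further step of the class, the estimate of the reaction energy at ωB97M-V/def2-TZVP is the value at M06-2X/def2-TZVP plus 2.3 kcal/mol, allowing 0.4 kcal/mol, as far as that span reaches from the median; such a margin covers the move from one level to the other and says nothing of the error left at the second. This step by the rule: -21.5 kcal/mol plus 2.3 kcal/mol comes to -19.2 kcal/mol; the value computed at ωB97M-V/def2-TZVP is -19.4 kcal/mol; the difference, 0.2 kcal/mol, is inside the margin.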